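Read the structures as drawn: `C[N:2]1CN[C@@H]2[C@@]3(C[C@](CC2)(c2c(ccc(c2)O)C3)C)C1.[CH3:4][Br:8]>>[C@]12(C)c3c(ccc(O)c3)C[C@@]3(C2)[C@@H](NC[N+:2](C3)(C)[CH3:4])CC1.[Br-:8]`. N2 carries a methyl group and two methylene groups; one methylene leads on to a nitrogen bearing hydrogen, the other to a quaternary carbon. C4 carries three hydrogens and Br8. In the product N2 bears four carbons and a positive formal charge, and Br8 stands alone as bromide. So N2-C4 forms and C4-Br8 breaks. The change drawn is a displacement of halide from an alkyl halide by a tertiary amine.

What has to be known before a barrier for this step means anything? Which kind of energy is quoted, and from which zero is it counted? For a first answer, counting starts at the isolated molecules, in gas-phase electronic energy, save where noted. The neural network potential OrbMol v2 produced energies and geometries. On that footing the calculation yields a 19.1 kcal/mol barrier, in electronic energy, above the isolated molecules. The path started from a single initial conformer.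

What becomes of that number in another kind of energy? The next kind to ask about is free energy, and its treatment of low modes needs a word. After Grimme, each vibration's entropy lies between that of a harmonic oscillator and that of a free rotor, the softer the vibration the closer to the rotor, while zero-point energy and enthalpy stay harmonic. The barrier counted from the separated molecules rises by 13.0 kcal/mol as free energy (298 K and 1 atm, low modes after Grimme) takes the place of electronic energy. The saddle point then stands at a 32.1 kcal/mol barrier, in free energy, above the isolated molecules.

What does the other zero give, the one where the two partners have met? In electronic energy the answer is a 23.7 kcal/mol barrier, in electronic energy, above the complex of the two partners. From the partners' complex the electronic barrier is 4.6 kcal/mol higher than from the isolated molecules. In free energy the same zero carries a 25.7 kcal/mol barrier, in free energy, above the two partners' complex. The potential stands in for ωB97M-V/def2-TZVPD.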